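Start with the groups on and next to the reacting atoms, as drawn: `COC(=O)[C:5]#[N+:4][N-:6]C.N#C/[CH:3]=[CH:1]\C#N>>COC(=O)[C:5]1=[N:4][N:6](C)[C@@H:1](C#N)[C@H:3]1C#N`. The step drawn here, read from left to right, is a 1,3-dipolar cycloaddition of a nitrile imine to an alkene.

On the left stand two molecules. The nitrile imine is a chain of three atoms, C5, N4 and N6. C5 carries a methyl ester group and N6 carries a methyl group. N4 has a formal positive charge, N6 has a formal negative charge, and C5-N4 is drawn as a triple bond. The alkene has a double bond between C1 and C3. Each of these two carbons carries one hydrogen and one cyano group, and the two cyano groups are drawn cis to each other.

On the right stands one molecule, a five-membered ring of C5, N4, N6, C1 and C3, with no formal charges. Two bonds are new. C5-C3 forms between the ester-bearing carbon and one alkene carbon, and N6-C1 forms between the methyl-bearing nitrogen and the other alkene carbon. C5-N4 is drawn as a double bond on this side, and C3-C1 drops to a single bond. No atom is lost from either molecule. C1 and C3 are stereocentres in the product, each drawn with a defined configuration.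

Everything here is at B3LYP-D3(BJ)/def2-SVP in the gas phase, the geometries and harmonic frequencies too; the class is one in which two molecules become one; both reaction energies are differences between the separate, relaxed molecules of the two sides, product side less reactant side. The correction of this step is +4.4 kcal/mol: its reaction energy is -59.3 kcal/mol in electronic energy and -54.9 kcal/mol with zero-point energy. The correction is a change in zero-point energy, the energy that every vibration keeps even at absolute zero: two molecules end as one, so free motion has turned into further vibrations, and the product side holds more zero-point energy. Whatever the class, over 22,029 computed steps in which two molecules become one, the largest with 28 non-hydrogen atoms, the correction has a median of +4.5 kcal/mol, and four in five lie between +3.4 kcal/mol and +5.6 kcal/mol; a step of an unknown class can go by this: add 4.5 kcal/mol to its electronic reaction energy, give or take 1.1 kcal/mol. That count is mostly of cycloadditions, though, and a whole class of any kind can lie outside its margin. Among 324 counted steps of this class the median correction is +5.7 kcal/mol; +4.5 kcal/mol to +6.3 kcal/mol holds four in five; the step told here stands under that range. With the class known, add 5.7 kcal/mol to a further step's electronic reaction energy to get the one with zero-point energy, with a margin of 1.2 kcal/mol (how far that range reaches from its median); a margin here is on the correction alone, not on the reaction energy's own accuracy. On this step, by the count of molecules alone, -59.3 kcal/mol plus 4.5 kcal/mol gives -54.8 kcal/mol, 0.1 kcal/mol from the computed -54.9 kcal/mol: inside the count's margin of 1.1 kcal/mol. By the class's median, -59.3 kcal/mol plus 5.7 kcal/mol, the estimate for this step is -53.6 kcal/mol: a gap of 1.3 kcal/mol to the computed -54.9 kcal/mol, outside the class's margin of 1.2 kcal/mol; of the two the rule by the count of molecules lands nearer.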